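`C[Si](C)(C)O[C@@H:9]([O:8][CH:5]=[CH2:1])[CH:3]=[CH2:6]`

Six atoms carry everything that changes here: C1, C5, O8, C9, C3 and C6. In the starting material `C[Si](C)(C)O[C@@H:9]([O:8][CH:5]=[CH2:1])[CH:3]=[CH2:6]` they lie in an open chain. C1 and C5 are the vinyl group on O8, O8 is bonded to C9, and C9 bears the other vinyl group, C3 and C6, along with the silyloxy group. The chain has two methylene ends, C1 and C6.

To reach `C[Si](C)(C)O/[CH:9]=[CH:3]\[CH2:6][CH2:1][CH:5]=[O:8]` those two ends have to meet. C1-C6 forms. O8-C9 breaks. C5-O8 rises to a double bond and becomes the aldehyde. C9-C3 rises to a double bond and becomes the silyl enol ether. C1-C5 drops to a single bond, and C3-C6 drops to a single bond. The trimethylsilyl group keeps its oxygen and takes no part in any of this. At the saddle point the reacting atoms form a ring of six atoms, and its shape is a chair.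

For somebody planning to use this rearrangement, the number that counts is the height of the barrier. A barrier always belongs to some level of theory, and that leaves questions open. What does the level that found the geometries give for this climb? What do the other levels give on those same structures? How far does each stand from the starting value? A word on conventions comes before the figures: what follows is electronic energy at B3LYP-D3(BJ)/def2-SVP in the gas phase wherever nothing else is named, with each barrier counted from the reactant at its lowest located minimum.

As for the climb itself, with the saddle point and the minima on both sides kept as optimised at B3LYP-D3(BJ)/def2-SVP, the barrier in electronic energy above the reactant at its lowest located minimum in the gas phase comes to 23.4 kcal/mol at B3LYP-D3(BJ)/def2-SVP, 22.5 kcal/mol at B3LYP-D3(BJ)/def2-TZVP, 30.3 kcal/mol at M06-2X/6-311+G(d,p), 30.4 kcal/mol at ωB97M-V/def2-TZVP and 28.8 kcal/mol at ωB97X-D/6-311+G(d,p).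

The energy of the whole step is a separate matter. The geometry's own level yields a reaction energy of -17.6 kcal/mol in electronic energy between the separate, relaxed molecules of the two sides at B3LYP-D3(BJ)/def2-SVP in the gas phase. With the triple-zeta basis the result is a reaction energy of -16.2 kcal/mol in electronic energy between the separate, relaxed molecules of the two sides at B3LYP-D3(BJ)/def2-TZVP//B3LYP-D3(BJ)/def2-SVP in the gas phase. Next in the row comes a reaction energy of -15.2 kcal/mol in electronic energy between the separate, relaxed molecules of the two sides at M06-2X/6-311+G(d,p)//B3LYP-D3(BJ)/def2-SVP in the gas phase. After that stands a reaction energy of -15.4 kcal/mol in electronic energy between the separate, relaxed molecules of the two sides at ωB97M-V/def2-TZVP//B3LYP-D3(BJ)/def2-SVP in the gas phase. The row ends with a reaction energy of -18.3 kcal/mol in electronic energy between the separate, relaxed molecules of the two sides at ωB97X-D/6-311+G(d,p)//B3LYP-D3(BJ)/def2-SVP in the gas phase.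

Now the distances of the barriers from the starting value, in the same order of levels. To begin, in electronic energy in the gas phase, the change from B3LYP-D3(BJ)/def2-SVP to B3LYP-D3(BJ)/def2-TZVP//B3LYP-D3(BJ)/def2-SVP moves the barrier, counted from the reactant at its lowest located minimum, by 0.9 kcal/mol, which counts as about the same. For the second of them, in electronic energy in the gas phase, the change from B3LYP-D3(BJ)/def2-SVP to M06-2X/6-311+G(d,p)//B3LYP-D3(BJ)/def2-SVP raises the barrier, counted from the reactant at its lowest located minimum, by 6.8 kcal/mol. Then, in electronic energy in the gas phase, the change from B3LYP-D3(BJ)/def2-SVP to ωB97M-V/def2-TZVP//B3LYP-D3(BJ)/def2-SVP raises the barrier, counted from the reactant at its lowest located minimum, by 6.9 kcal/mol. Finally, in electronic energy in the gas phase, the change from B3LYP-D3(BJ)/def2-SVP to ωB97X-D/6-311+G(d,p)//B3LYP-D3(BJ)/def2-SVP raises the barrier, counted from the reactant at its lowest located minimum, by 5.3 kcal/mol.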